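In `COC(=O)[N:2]=[N+:1]=[N-:7]` the methoxycarbonyl group sits on N2, at one end of the chain of three nitrogen atoms; N1 stands in the centre of that chain, and N7 at its other end carries no substituent. In `CC(C)O[CH:5]=[CH2:6]` an isopropoxy group sits on C5, and C6 is a methylene end. The product is `COC(=O)[N:2]1[N:1]=[N:7][C@@H:5](OC(C)C)[CH2:6]1`, where N2 is bonded to C6 and N7 to C5, which closes a ring of five atoms; the methoxycarbonyl group stays on N2 and the isopropoxy group stays on C5. Two bonds form, N2-C6 and N7-C5. N2-N1 drops to a single bond, and C6-C5 drops to a single bond.

The step drawn here, read from left to right, is a 1,3-dipolar cycloaddition of an azide to an alkene.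

The saddle point and the minima on both sides were optimised at B3LYP-D3(BJ)/def2-SVP in the gas phase, and at the saddle point the reacting atoms form a ring of five atoms. Every other level in this account is a single-point energy on those structures. How high is the barrier at the level of the geometry? What does each of the other levels give for it, and what does each give for the reaction energy?

What follows is electronic energy at B3LYP-D3(BJ)/def2-SVP in the gas phase, with each barrier counted from the separated molecules, wherever nothing else is named. For the saddle point of this step, the calculation finds a 16.2 kcal/mol barrier above the separated molecules, in electronic energy at B3LYP-D3(BJ)/def2-SVP in the gas phase. Leaving the dispersion term out brings a 21.4 kcal/mol barrier above the separated molecules, in electronic energy at B3LYP/def2-SVP//B3LYP-D3(BJ)/def2-SVP in the gas phase. A change of basis set alone brings a 19.9 kcal/mol barrier above the separated molecules, in electronic energy at B3LYP-D3(BJ)/def2-TZVP//B3LYP-D3(BJ)/def2-SVP in the gas phase. A change of functional alone, on the basis set of the geometry's own level, brings a 16.7 kcal/mol barrier above the separated molecules, in electronic energy at PBE0-D3(BJ)/def2-SVP//B3LYP-D3(BJ)/def2-SVP in the gas phase. Two levels remain. One of them gives a 23.8 kcal/mol barrier above the separated molecules, in electronic energy at ωB97M-V/def2-TZVP//B3LYP-D3(BJ)/def2-SVP in the gas phase. The other gives a 25.3 kcal/mol barrier above the separated molecules, in electronic energy at ωB97X-D/def2-TZVP//B3LYP-D3(BJ)/def2-SVP in the gas phase.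

Now the reaction energies, taken in the same order of levels. The step as a whole carries a -27.8 kcal/mol reaction energy between the separate, relaxed molecules of the two sides, in electronic energy at B3LYP-D3(BJ)/def2-SVP in the gas phase. Leaving the dispersion term out brings a -22.9 kcal/mol reaction energy between the separate, relaxed molecules of the two sides, in electronic energy at B3LYP/def2-SVP//B3LYP-D3(BJ)/def2-SVP in the gas phase. The change of basis set brings a -21.3 kcal/mol reaction energy between the separate, relaxed molecules of the two sides, in electronic energy at B3LYP-D3(BJ)/def2-TZVP//B3LYP-D3(BJ)/def2-SVP in the gas phase. The change of functional brings a -35.1 kcal/mol reaction energy between the separate, relaxed molecules of the two sides, in electronic energy at PBE0-D3(BJ)/def2-SVP//B3LYP-D3(BJ)/def2-SVP in the gas phase. The remaining pair of levels opens with a -29.8 kcal/mol reaction energy between the separate, relaxed molecules of the two sides, in electronic energy at ωB97M-V/def2-TZVP//B3LYP-D3(BJ)/def2-SVP in the gas phase. It closes with a -27.1 kcal/mol reaction energy between the separate, relaxed molecules of the two sides, in electronic energy at ωB97X-D/def2-TZVP//B3LYP-D3(BJ)/def2-SVP in the gas phase.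

What remains is the size and sign of each shift in the barrier, counted against the level of the geometry. The dispersion term comes first: at B3LYP-D3(BJ)/def2-SVP, in electronic energy, the D3(BJ) dispersion term lowers the barrier, counted from the separated molecules, by 5.2 kcal/mol. For the change of basis set, set against B3LYP-D3(BJ)/def2-SVP, B3LYP-D3(BJ)/def2-TZVP//B3LYP-D3(BJ)/def2-SVP raises the barrier, counted from the separated molecules, by 3.7 kcal/mol; both barriers are in electronic energy in the gas phase. For the change of functional, set against B3LYP-D3(BJ)/def2-SVP, PBE0-D3(BJ)/def2-SVP//B3LYP-D3(BJ)/def2-SVP moves the barrier, counted from the separated molecules, by 0.5 kcal/mol: the two values count as about the same; both barriers are in electronic energy in the gas phase. Of the remaining pair, the first entry is this: set against B3LYP-D3(BJ)/def2-SVP, ωB97M-V/def2-TZVP//B3LYP-D3(BJ)/def2-SVP raises the barrier, counted from the separated molecules, by 7.6 kcal/mol; both barriers are in electronic energy in the gas phase. The pair closes as follows: set against B3LYP-D3(BJ)/def2-SVP, ωB97X-D/def2-TZVP//B3LYP-D3(BJ)/def2-SVP raises the barrier, counted from the separated molecules, by 9.1 kcal/mol; both barriers are in electronic energy in the gas phase.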